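The methyl member is drawn as `C[C:5](=[O:1])[CH:6]=[C:8]=[O:3].C[C:7](CC(F)(F)F)=[O:4]>>C[C:5]1=[CH:6][C:8](=[O:3])[O:4][C@:7](C)(CC(F)(F)F)[O:1]1`, and the chloro member as `Cl[C:5]([CH:6]=[C:8]=[O:3])=[O:1].C[C:7](CC(F)(F)F)=[O:4]>>C[C@@:7]1(CC(F)(F)F)[O:1][C:5](Cl)=[CH:6][C:8](=[O:3])[O:4]1`.

One class holds both reactions shown: taken from left to right as drawn, either one is a [4+2] cycloaddition of an alpha-oxoketene with a carbonyl compound to a 1,3-dioxin-4-one.

One group separates the two cases: the methyl member carries a methyl group on C5, and the chloro member carries a chloro group there. On the left-hand side of each reaction stand two molecules. One is the alpha-oxoketene, in which C5 bears the carbonyl oxygen O1 and is joined through C6 to the ketene carbon C8 with its oxygen O3. The other is a ketone, whose carbonyl carbon C7 bears O4, a methyl group and a methylene linked to a trifluoromethyl group. On the right-hand side stands one molecule, with a six-membered ring of O1, C5, C6, C8, O4 and C7. In both members two bonds form, O1-C7 and C8-O4, and no pair of bonded atoms comes apart. O1-C5, C6-C8 and C7-O4 each drops to a single bond, and C5-C6 rises to a double bond. On both sides the changed group stands on C5, an atom whose own bonds change. The new bond O1-C7 starts at O1, a neighbour of C5, and the new bond C8-O4 starts at C8, a neighbour of C6.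

At neither level is a structure relaxed again: reactants and products stand as optimised at B3LYP-D3(BJ)/def2-SVP; one definition serves both members: right-hand side less left-hand side, taken between the separate, relaxed molecules of the two sides; gas phase and electronic energy are common to the four reaction energies; which member has the lower, that is the more negative, reaction energy is said only for differences above 1.0 kcal/mol.

At M06-2X/def2-TZVP the reaction energy of the methyl member is -31.0 kcal/mol and that of the chloro member -19.9 kcal/mol; the difference comes to 11.1 kcal/mol, and the lower value belongs to the methyl member.

The reaction energies at ωB97M-V/def2-TZVP are -29.7 kcal/mol (the methyl member) and -18.2 kcal/mol (the chloro member); the two differ by 11.5 kcal/mol, with the methyl member the lower.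

The chloro member's reaction energy less the methyl member's equals the energy of an exchange on paper, in which the chloro member's reaction runs forwards and the methyl member's backwards.

Between M06-2X/def2-TZVP and ωB97M-V/def2-TZVP the shifts in reaction energy are +1.3 kcal/mol for the methyl member, +1.7 kcal/mol for the chloro member; that takes the difference from +11.1 kcal/mol to +11.5 kcal/mol: a change of 0.4 kcal/mol.

From 470 reactions of this class 828 pairs were formed and counted: one reaction energy shifts by 1.9 kcal/mol and a pair's difference by 0.3 kcal/mol (median sizes); in eight pairs out of ten the difference changes by 0.5 kcal/mol at most; a lower member can be named at M06-2X/def2-TZVP in 571 pairs: at ωB97M-V/def2-TZVP the same member is lower in 531, the other in none, and the call is too close in 40; this pair was itself counted for the class.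

Looking ahead to the next pair of this class, estimate the difference at ωB97M-V/def2-TZVP by the one at M06-2X/def2-TZVP; eight times out of ten the two lie within 0.5 kcal/mol; the ranking is kept in 531 of 571 ranked pairs; one reaction energy alone shifts by 1.9 kcal/mol in the median, at least double the 0.3 kcal/mol of a difference; agreement between the two settings is counted; the accuracy of either level is a separate matter.

In this pair the difference changes by 0.4 kcal/mol, within the rule's 0.5 kcal/mol; at M06-2X/def2-TZVP as at ωB97M-V/def2-TZVP, the lower reaction energy belongs to the methyl member.

How often such an estimate holds was counted on some computed cases of the class; for further cases it may hold less often.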